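What happens when this azimine meets this alkyne, and how high is the barrier?

Start from the drawing and the groups it places at the reacting atoms: `C/[N:6]=[N+:9](\C)[N-:7]C.CS[C:5]#[C:2]C>>CS[C:5]1=[C:2](C)[N:6](C)[N:9](C)[N:7]1C`. As drawn, from left to right, this step is a 1,3-dipolar cycloaddition of an azimine to an alkyne.

The azimine is a chain of three nitrogens, N6, N9 and N7, and each of the three bears one methyl group. N9 stands in the middle of the chain and carries the formal positive charge. N7, at one end, carries the formal negative charge. N6, at the other end, is drawn with a double bond to N9.

The alkyne is an open chain with a carbon-carbon triple bond between C5 and C2. C5 bears a methylthio group, attached through its sulfur, and C2 bears a methyl group. Neither carbon of the triple bond carries a hydrogen, and the two ends of the alkyne differ only in these groups.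

The labels show how the ends pair up: the end of the nitrogen chain at N6 is joined to the carbon with the methyl group, and the end at N7 is joined to the carbon with the sulfur. Two bonds form. N6-C2 forms at the methyl-bearing carbon, and N7-C5 forms at the sulfur-bearing carbon. N6-N9 drops to a single bond. The triple bond between C2 and C5 is drawn double in the product. At the saddle point, the five reacting atoms form a ring.

New in the product is a five-membered ring of three nitrogens and two carbons, which holds the double bond between C2 and C5 and carries no formal charge. Each reacting atom keeps the group it bears in the reactants.

In this class two molecules meet at the saddle point; level, geometries and harmonic frequencies: B3LYP-D3(BJ)/def2-SVP, gas phase; both barriers count from the separated molecules. Vibrations keep half a quantum each even at absolute zero: the zero-point energy; its change on the way to the saddle point goes into the barrier. 21.2 kcal/mol in electronic energy, 22.1 kcal/mol with zero-point energy: a correction of +0.9 kcal/mol. 338 reactions counted for the class: a median correction of +1.0 kcal/mol, four in five between +0.7 kcal/mol and +1.3 kcal/mol. Adding 1.0 kcal/mol to the electronic barrier of each of these reactions gave the one with zero-point energy to within 0.3 kcal/mol in at least four cases in five: the margin to keep. 21.2 kcal/mol plus 1.0 kcal/mol makes 22.2 kcal/mol; computed: 22.1 kcal/mol; the gap, 0.1 kcal/mol, lies inside the margin.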